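Notes to self on the ring closure of `C=[C:4]=[N:9]/[C:3](C)=[CH:5]/O` to `C=[C:4]1[N:9]=[C:3](C)[CH:5]1O`. Start with what sits where. C4 is the middle carbon of a cumulated unit: a terminal methylene on one side, N9 on the other. N9 is singly bonded to C3, which carries a methyl group and is doubly bonded to C5. C5 carries one hydrogen and the hydroxyl group. So the chain C4, N9, C3, C5 is a four-atom run, and its two ends are not yet joined.

In the product the ends are joined. C5-C4 forms, which closes a four-membered ring. C3-C5 drops to a single bond, C3-N9 rises to a double bond, and N9-C4 drops to a single bond. The methylene stays doubly bonded to C4 and ends up outside the ring; the hydroxyl group stays on C5.

What would one say with no numbers at hand? The forecaster reasoned that closing a small ring costs energy. It thought that the two ends are polarised in the right sense for bonding, and that this should bring the barrier down relative to an unpolarised closure. The forecaster reasoned that the hydroxyl and methyl groups should help somewhat. The forecaster judged that the product would gain hardly any energy and that the two ends would have to come much closer. On those grounds it expected a transition state that looks like the product. The forecaster pictured a continuous shift of the double bonds with no intermediate, so it expected one pass over one saddle point.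

Conventions, to be fixed once: what follows is electronic energy at B3LYP-D3(BJ)/def2-SVP in the gas phase wherever nothing else is named, with each barrier counted from the minimum at the reactant end of the path. Also, bond orders are Wiberg bond orders in the IAO basis.

Now the height of the climb. The path tops out with a barrier in electronic energy above the minimum at the reactant end of the path at B3LYP-D3(BJ)/def2-SVP in the gas phase that comes to 32.5 kcal/mol. A single-point energy on the same geometries gives a barrier in electronic energy above the minimum at the reactant end of the path at ωB97M-V/def2-TZVP//B3LYP-D3(BJ)/def2-SVP in the gas phase that comes to 29.7 kcal/mol. Set against the calculation, the blind forecast of 28.0 kcal/mol for the barrier in electronic energy above the minimum at the reactant end of the path at B3LYP-D3(BJ)/def2-SVP in the gas phase lies 4.5 kcal/mol under the calculated value.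

Where on the path does the top sit? In the calculation, the transition state comes at 39% of the stretch of the path in which the bonds change. The blind forecast that the transition state would be late does not hold: judged by how far the bond changes have come, the transition state is central.

Next, walk toward the product and keep an eye on the gap between the two chain ends. Just past the top, 51% into the stretch of the path in which the bonds change, the electronic energy at B3LYP-D3(BJ)/def2-SVP in the gas phase stands at 30.7 kcal/mol above the minimum at the reactant end of the path; C5-C4 is 1.97 Å long (bond order 0.61).

What does the molecule look like when the bond changes are almost over? Here the thing to check is the length of the ring bond. At that end, 97% into that stretch the energy stands at 12.7 kcal/mol; C5-C4 is 1.62 Å long (bond order 0.91).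

Finally the shape of the whole profile: the blind forecast that the path would run in one stage holds: the path runs in one stage.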